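For the step `CCC(=O)[C:7]#[N+:2][S-:9].COC(=O)[C:1]#[C:4]C(F)(F)F>>CCC(=O)[c:7]1[n:2][s:9][c:4](C(F)(F)F)[c:1]1C(=O)OC`, which bonds are made and lost, what sits at the reacting atoms, and how does the step stand in its class?

Two bonds form, C7-C1 and S9-C4; no bond breaks outright, and the bonds drawn triple between C7 and N2 and between C1 and C4 on the left are ring bonds on the right. As drawn, from left to right, this step is a 1,3-dipolar cycloaddition of a nitrile sulfide to an alkyne.

The left side holds two molecules. One is the nitrile sulfide, a chain of three atoms, C7, N2 and S9, with a formal positive charge on N2 and a formal negative charge on S9. Its C7 carries a propanoyl group, attached through the carbonyl carbon, and S9 is the open end of the chain. The other molecule is the alkyne: C1 carries a methyl ester group, attached through the ester carbonyl carbon, C4 carries a trifluoromethyl group, and neither carbon bears a hydrogen. The right side holds one molecule, an isothiazole, with a ring of five atoms running C7, N2, S9, C4, C1. This product is neutral, and the formal charges of the nitrile sulfide are gone. Across C7-C1, the propanoyl group and the ester group now stand on neighbouring ring carbons. Across S9-C4, the ring sulfur has the carbon with the trifluoromethyl group as its neighbour.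

Each reaction energy is taken between the separate, relaxed molecules of the two sides; one set of geometries, optimised at B3LYP-D3(BJ)/def2-SVP, serves both levels; all energies are electronic energies in the gas phase. For this step the calculation gives a reaction energy of -78.4 kcal/mol at B3LYP/def2-SVP and of -88.5 kcal/mol at B3LYP-D3(BJ)/def2-SVP; the shift is -10.1 kcal/mol. In this class, with 396 steps counted, the shift has a median of -8.8 kcal/mol, eight of ten from -10.6 kcal/mol to -7.0 kcal/mol; this step, one of those counted, lies inside that span. For a further step in this class, the reaction energy at B3LYP-D3(BJ)/def2-SVP is estimated as the one at B3LYP/def2-SVP less 8.8 kcal/mol; 1.8 kcal/mol is the margin (how far that span reaches from its median); that margin is on the change of level alone. On this step: -78.4 kcal/mol less 8.8 kcal/mol gives -87.2 kcal/mol, where B3LYP-D3(BJ)/def2-SVP gives -88.5 kcal/mol; the difference, 1.3 kcal/mol, is inside the margin. This step's reaction energy is better taken from ωB97M-V/def2-TZVP, which on the same geometries gives -97.0 kcal/mol.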